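`Fc1cccc([C@:4]23O[C@H:8]([CH:9]=[CH:6]2)[C:1](C(F)(F)F)=[C:7]3C(F)(F)F)c1`

The drawn reactant has two bridgeheads, C4 and C8, joined through an oxygen bridge. C4 carries the fluorophenyl group and C8 carries only a hydrogen. Next to C4 stands C7 and next to C8 stands C1; these two are joined by a double bond, and each bears a trifluoromethyl group. The remaining neighbours of the bridgeheads, C6 on C4 and C9 on C8, are joined by the second double bond of the skeleton and carry hydrogen only.

The step as drawn is `Fc1cccc([C@:4]23O[C@H:8]([CH:9]=[CH:6]2)[C:1](C(F)(F)F)=[C:7]3C(F)(F)F)c1>>Fc1cccc(-[c:4]2o[cH:8][cH:9][cH:6]2)c1.FC(F)(F)[C:1]#[C:7]C(F)(F)F`. The step drawn here, read from left to right, is a retro-Diels-Alder loss of an alkyne from a 7-oxanorbornadiene to a furan. Two bonds break, C4-C7 and C8-C1. The furan on the right keeps the fluorophenyl group on its five-membered ring, and the second product is the alkyne with its two trifluoromethyl groups.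

The forecaster reasoned that the furan formed should make this fragmentation favourable and, mistakenly, that the two trifluoromethyl groups should stabilise the emerging alkyne (such strong σ acceptors in fact destabilise a triple bond). From this the forecaster inferred a value for the barrier. The forecaster argued that the two breaking bonds should differ: partial radical or cationic character at C4 could spread into the aryl ring, while nothing of the kind would be open to C8. The forecaster expected C4-C7 to change before C8-C1. The forecaster concluded that the path would run in one stage, with a single transition state and no intermediate. The forecaster judged that the transition state would be central, with both bonds partly broken and the furan ring partly formed.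

The level is B3LYP-D3(BJ)/def2-SVP in the gas phase and the energies are given in electronic energy, unless something else is named; a barrier is counted from the minimum at the reactant end of the path. By bond order is meant the Wiberg bond order in the IAO basis.

Where does the transition state lie? The transition state comes at 47% of the stretch of the path in which the bonds change. At this point the atoms to look at are C4, C7, C8 and C1: 47% into the stretch of the path in which the bonds change, the electronic energy at B3LYP-D3(BJ)/def2-SVP in the gas phase stands at 28.1 kcal/mol above the minimum at the reactant end of the path; C4-C7 is 2.35 Å long (bond order 0.27), C8-C1 is 2.02 Å long (0.44). For the climb, the calculation finds a barrier in electronic energy above the minimum at the reactant end of the path at B3LYP-D3(BJ)/def2-SVP in the gas phase that comes to 28.1 kcal/mol. Right beside it stands a barrier in electronic energy above the minimum at the reactant end of the path at ωB97M-V/def2-TZVP//B3LYP-D3(BJ)/def2-SVP in the gas phase that comes to 35.1 kcal/mol. The blind forecast of 28.0 kcal/mol for the barrier in electronic energy above the minimum at the reactant end of the path at B3LYP-D3(BJ)/def2-SVP in the gas phase came out 0.1 kcal/mol too low, which counts as a hit. As to the place of this saddle point, the blind forecast that the transition state would be central does not hold: judged by how far the bond changes have come, the transition state is late. The forecast that the path would run in one stage holds: along the path the bonds change in one stage.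

Do C4-C7 and C8-C1 change together or one after the other? The forecast that C4-C7 would change before C8-C1 along the path has the numbers leaning in its favour: they put C4-C7 ahead, though not by enough on every measure for a firm call. C4-C7 is half changed at 33% of the stretch of the path in which the bonds change, and C8-C1 is half changed at 45% of that stretch.

Next, the same four atoms, C4, C7, C8 and C1, are the ones to read: 74% into the stretch of the path in which the bonds change, the electronic energy at B3LYP-D3(BJ)/def2-SVP in the gas phase stands at 23.1 kcal/mol above the minimum at the reactant end of the path; C4-C7 is 2.59 Å long (bond order 0.09), C8-C1 is 2.42 Å long (0.13). The point at 74% of that stretch is not the path's end: its energy stands 12.1 kcal/mol above the minimum at the product end of the path. The step has an 11.0 kcal/mol reaction energy in electronic energy between the minima at the two ends of the path at B3LYP-D3(BJ)/def2-SVP in the gas phase. The forecast that the fragmentation would be favourable does not hold in electronic energy at this level: between these minima the step is uphill.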